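In the reactant, two fluorines and an allyl group sit on boron, while a cyclopentyl group and a doubly bonded methylene carbon sit on the neighbouring nitrogen. The labelled step is `F[B-:1](F)([CH2:2][CH:3]=[CH2:6])[N+:9](C1CCCC1)=[CH2:5]>>F[B:1](F)[N:9](C1CCCC1)[CH2:5][CH2:6][CH:3]=[CH2:2]`.

As drawn, from left to right, this step is a transfer of the allyl group from boron to the imine carbon within the adduct of an allylborane with an imine, over a ring of six, giving an aminoborane.

B1 is bonded to N9 and to C2, the methylene carbon through which the allyl group is attached. C2 is joined to C3, which bears one hydrogen, and C3 carries a double bond to C6, a terminal methylene carbon. N9 carries a double bond to C5, another terminal methylene carbon. As drawn, B1 has a formal negative charge and N9 a formal positive charge.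

The new bond is C6-C5, between those two terminal carbons, and C2-B1 breaks. N9-C5 drops to a single bond, C6-C3 drops to a single bond, and C3-C2 rises to a double bond. At the saddle point, B1, C2, C3, C6, C5 and N9 form a ring of six atoms, a chair.

New in the product is a chain of four carbons on N9, running C5, C6, C3, C2 and ending in a carbon-carbon double bond. B1 now bears the two fluorines and N9, and neither B1 nor N9 has a formal charge.

B3LYP-D3(BJ)/def2-SVP for energies, geometries and harmonic frequencies alike, an ideal gas at 298.15 K and 1 atm; in this class one molecule passes through the saddle point, and barriers count from the reactant at its lowest located minimum. A free energy of activation holds more than the electronic barrier: the changes in zero-point energy and thermal enthalpy, and the entropy change times minus the temperature. The correction of +1.8 kcal/mol carries this step's electronic barrier, 6.8 kcal/mol, to the barrier in free energy, 8.6 kcal/mol. Over 192 counted steps of the class: a median correction of +1.6 kcal/mol, +1.0 kcal/mol to +2.4 kcal/mol for four in five; this step's correction lies inside that range. For a further step of the class: its electronic barrier plus 1.6 kcal/mol, margin 0.8 kcal/mol: enough in at least four of five counted steps. Here: 6.8 kcal/mol plus 1.6 kcal/mol makes 8.4 kcal/mol, against 8.6 kcal/mol computed: 0.2 kcal/mol apart, inside the margin.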